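Two kinds of calculation give this step two barriers: how far apart are they, and what should I allow for on a next step of its kind?

Start with what sits at the reacting atoms in the drawing, `C[C:5](=O)[OH:3].CC(N)=[C:9]=[NH:7]>>C/C(N)=[C:9](\[NH:7][C:5](C)=O)[OH:3]`. The steps of one class all share one pattern of changing bonds between the same elements; in this step a carbon-nitrogen bond forms, a carbon-oxygen bond forms, a carbon-oxygen bond breaks and a carbon-nitrogen double bond becomes a single bond; the members are steps that start from two molecules, taken from a public data set and computed anew. Membership goes by the changing bonds and by which of them share an atom, not by what else the molecules bear; the largest member has 10 non-hydrogen atoms.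

The left-hand molecule is acetic acid. Its carboxyl carbon C5 carries a methyl group, a doubly bonded oxygen and the hydroxyl oxygen O3, which bears the acid's hydrogen. The right-hand molecule is a ketenimine. Its C9 is the middle atom of two adjacent double bonds: one runs to N7, which bears one hydrogen, and the other to a carbon that carries a methyl group and an amino group. C9 itself carries nothing else. Among the four atoms C5, O3, C9 and N7, the changes are these: N7-C5 forms, C9-O3 forms, C5-O3 breaks, and N7-C9 drops to a single bond. What is new in the product is an amide nitrogen and a hydroxyl group on C9: N7 now bears the acetyl group and its hydrogen, while C9 bears O3 and N7 beside its double bond to the carbon with the amino and methyl groups.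

On geometries from B3LYP-D3(BJ)/def2-SVP throughout: electronic energies in the gas phase, with barriers from the separated molecules. 46.2 kcal/mol at B3LYP/def2-SVP, 41.0 kcal/mol at B3LYP-D3(BJ)/def2-SVP: this step's barrier moves by -5.2 kcal/mol between the two. Of its class 70 steps are computed alike: for them that move has a median of -5.7 kcal/mol, and eight of ten lie between -7.2 kcal/mol and -4.4 kcal/mol: this step lies inside that span. For a next step computed alike expect the barrier at B3LYP-D3(BJ)/def2-SVP within 1.5 kcal/mol of its barrier at B3LYP/def2-SVP plus the class's median: it held in eight of ten or more of these steps. This step's own barriers, 46.2 kcal/mol at B3LYP/def2-SVP and 41.0 kcal/mol at B3LYP-D3(BJ)/def2-SVP, differ by 5.2 kcal/mol; the class's median added gives a sum of 40.5 kcal/mol, 0.5 kcal/mol away: within the allowance. This step belongs to the 70 steps counted.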